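`N#C[C:5]#[N+:9][O-:2].N#C/[CH:6]=[CH:8]/Cl`

The bonds change in a ring of five atoms: C5, N9 and O2 of one molecule, C6 and C8 of the other. The nitrile oxide `N#C[C:5]#[N+:9][O-:2]` supplies the three-atom unit. C5 is triply bonded to N9, N9 is singly bonded to O2, N9 carries a formal positive charge and O2 a formal negative charge. C5 bears a cyano group and no hydrogen. The alkene `N#C/[CH:6]=[CH:8]/Cl` supplies the two-atom unit, joined by a double bond between C6 and C8. C6 bears a cyano group and one hydrogen; C8 bears a chlorine atom and one hydrogen. The cyano group and the chlorine atom are drawn in the (E) arrangement across the double bond, and C8 is the beta carbon of the unsaturated nitrile. At the two ends of the three-atom unit, C5-C6 forms between the carbon of the nitrile oxide and the cyano-bearing carbon of the alkene, and O2-C8 forms between the oxygen and the chlorine-bearing carbon. In the same step, C6-C8 drops to a single bond and the triple bond C5-N9 becomes a double bond. The product `N#C[C:5]1=[N:9][O:2][C@H:8](Cl)[C@H:6]1C#N` is an isoxazoline, a neutral five-membered ring that runs from C5 through N9, O2, C8 and C6 back to C5. The cyano group of the nitrile oxide stays on C5, the ring carbon bonded to N9 and C6. The cyano group of the alkene stays on C6, the ring carbon between C5 and C8. The chlorine atom stays on C8, which is the ring carbon bonded to O2. The two cyano groups therefore stand on neighbouring ring carbons. C6 and C8 each keep their hydrogen, and both are stereocentres in the product as drawn.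

33 reactions that we have computed ourselves make up a card of this reaction's class: each, as drawn, a 1,3-dipolar cycloaddition of a nitrile oxide to an alkene, each with a path that joins its two ends; all of them pair a nitrile oxide with an (E)-1,2-disubstituted alkene, and vary in the group on the nitrile oxide's carbon and in the (E) group on the beta carbon of the unsaturated nitrile. At ωB97M-V/def2-TZVP//B3LYP-D3(BJ)/def2-SVP in the gas phase, all energies are electronic; a barrier counts from the separated molecules. From 10.8 kcal/mol to 21.3 kcal/mol run the middle eight tenths of the card's barriers; the median of all is 14.0 kcal/mol. The card's test on itself: each member is left out in turn and given the median of the others; the mean absolute error is 4.5 kcal/mol, and 9% of the estimates lie within two kcal/mol. Made without this reaction, the estimate is 14.0 kcal/mol. Calculated, the barrier is 16.2 kcal/mol. Against the card's middle eight tenths this barrier lies inside the span. The estimate missed by 2.2 kcal/mol, too low; that is smaller than the card's mean error of 4.5 kcal/mol. At the saddle point, for C5-C6 eight of ten of the card's reactions have 2.04 Å to 2.20 Å, the card estimates 2.13 Å, and the calculation gives 2.17 Å; for O2-C8 eight of ten of the card's reactions have 2.25 Å to 2.45 Å, the card estimates 2.32 Å, and the calculation gives 2.27 Å. Judged by how far the bond changes have come, the transition state is early.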